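Which groups sit on or next to the reacting atoms in `[CH:2]#[N+:9][NH-:6].CS(=O)(=O)/[N:5]=[CH:4]/C>>CS(=O)(=O)[N:5]1[CH:2]=[N:9][NH:6][C@H:4]1C`? The left-hand molecule is a chain of three atoms. C2 at one end carries one hydrogen, N9 in the middle carries no group, and N6 at the other end carries one hydrogen. The formal charges are drawn on this chain: plus on N9, minus on N6. The right-hand molecule has a double bond between N5 and C4. N5 carries a sulfonyl group, whose sulfur holds two oxygens and a methyl group. C4 carries a methyl group and a hydrogen.

As drawn, from left to right, this step is a 1,3-dipolar cycloaddition of a nitrile imine to an imine.

Which atoms meet? The nitrile imine brings its two ends, C2 and N6, and the imine brings N5 and C4. C2 meets N5 and N6 meets C4, so two bonds form: C2-N5 and N6-C4.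

What stands on either side of each new bond? C2-N5 joins a carbon bearing a hydrogen to the nitrogen bearing the sulfonyl group. N6-C4 joins a nitrogen bearing a hydrogen to the carbon bearing the methyl group. Each new bond thus has one atom from each molecule, and the sulfonyl group and the methyl group stand on neighbouring atoms of the imine.

What becomes of the multiple bonds? C2-N9 is drawn as a triple bond in the nitrile imine and drops to a double bond. N5-C4 drops to a single bond. N6 keeps its hydrogen and stays joined to N9. The formal charges of the chain are gone from the drawn product.

What does the product look like? It is a ring of five atoms, running N5, C2, N9, N6, C4 and back to N5. N5 now has three neighbours: C2, C4 and the sulfur of the sulfonyl group. C2 keeps its hydrogen, N9 still carries no group, and N6 bears its hydrogen. C4 keeps its methyl group and its hydrogen and is drawn as a stereocentre of one configuration.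

What stands between these two structures? At the saddle point, the reacting atoms C2, N9, N6, C4 and N5 form a ring of five atoms.

How far a bond has come means the share that it has made of its change in Wiberg bond order between the path's two ends; energies are electronic, at B3LYP-D3(BJ)/def2-SVP, in the gas phase, counted from the complex of the two partners. The step has a barrier of 10.2 kcal/mol and a reaction energy of -46.4 kcal/mol. The saddle point has C2-N5 at 2.31 Å (bond order 0.22) and N6-C4 at 2.12 Å (bond order 0.35).

The 39 steps of its class, computed alike, have a median of 21% for how far the two forming bonds have come at the saddle point, and eight of ten lie between 19% and 24%; here it is 28% on the mean: this step lies over the upper end of that span. Halved at the median of their reaction energies, -52.4 kcal/mol, these steps show a median of 20% at the saddle points of the more downhill half and of 22% in the other half: 2 points apart, the more downhill half the less far along, but step by step the tie is weak (a correlation of +0.39 between reaction energy and progress; under +0.50): in this class the two halves do not part clearly; this step is of the less downhill half. Beside two other classes computed alike, from the most downhill on, each with its median reaction energy and the median of how far the bonds have come at its saddle points: this step's own class, 39 steps: -52.4 kcal/mol, 21%; 2,132 steps of the kind a Claisen-type [3,3]-sigmatropic rearrangement of an allyl vinyl or allyl aryl ether, sulfide or amine: -16.3 kcal/mol, 44%; 134 steps of the kind a Nazarov cyclisation: -5.8 kcal/mol, 40%. Eight of ten or more of the steps of this step's class keep within 3 points of its median; allow for as much on a next step of the class.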